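Which bonds have to be made and broken in `CC(C)C/[C:6]([C:8](C)=[O:4])=[C:7](\C)[CH3:3]>>CC(C)C/[C:6](=[C:8](\C)[OH:4])[C:7](C)=[CH2:3]`?

As drawn, from left to right, this step is a [1,5] sigmatropic shift of hydrogen from a methyl group, cis to the carbonyl group, to the oxygen of an enone or enal, giving a dienol.

One bond forms and one breaks. H3-O4 is new on the product side, and H3-C3 is gone: H3 passes from C3 to O4.

What is each molecule? The reactant is an open-chain enone. Its carbonyl carbon C8 is double-bonded to O4 and singly bonded to C6, and C6 is double-bonded to C7. The product is a dienol, with a hydroxyl group on C8, made up of O4 and H3.

What happens to the bonds between the heavy atoms? C8-O4 drops to a single bond, and so does C7-C6. C6-C8 rises to a double bond, and C3-C7 rises to a double bond as well.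

What sits at the reacting atoms? C3 is a methyl carbon on the reactant side and a methylene end on the product side. C7 carries a further methyl group, C8 carries a methyl group of its own, and C6 carries an isobutyl group.

The energies are electronic, in the gas phase; only the level of the energy changes: the geometries are those of B3LYP-D3(BJ)/def2-SVP; each reaction energy is taken between the reactant and the product, each at its lowest located minimum.

At M06-2X/def2-TZVP this step's reaction energy is 8.5 kcal/mol; at ωB97M-V/def2-TZVP it is 10.0 kcal/mol, a shift of +1.5 kcal/mol.

For this class (153 counted steps), shifts run from +1.5 kcal/mol to +2.0 kcal/mol in eight cases of ten, with a median of +1.8 kcal/mol; this step, one of those counted, lies at the lower end of that span.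

For a further step of this class, the estimate of the reaction energy at ωB97M-V/def2-TZVP is the value at M06-2X/def2-TZVP plus 1.8 kcal/mol; the margin is 0.3 kcal/mol, that span's farthest reach from its median; that margin is on the change of level alone.

For this step the rule yields 8.5 kcal/mol plus 1.8 kcal/mol, that is 10.3 kcal/mol, against 10.0 kcal/mol at ωB97M-V/def2-TZVP; 0.3 kcal/mol apart, inside the margin.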